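The bonds to be made in `[C-:8]#[O+:3].CCNO[CH3:5]>>CCNO[CH2:5][CH:8]=[O:3]` are C5-C8 and C8-H5, and the bond to be broken is C5-H5. Two bonds form and one breaks, and C8 is the atom at which both new bonds end. C8 is the carbon of `[C-:8]#[O+:3]`, drawn with a formal negative charge and joined by a triple bond to O3, which is drawn with a formal positive charge. C5 is the methyl carbon of `CCNO[CH3:5]`. It is bonded to the oxygen of the chain, and that oxygen is bonded to a nitrogen carrying an ethyl group and one hydrogen. The far end of this chain keeps its connections throughout the drawn change. In `CCNO[CH2:5][CH:8]=[O:3]`, C5 is a methylene carbon bonded to C8, and C8 carries the former H5 and O3. As drawn, C8-O3 drops to a double bond. The three atoms C5, H5 and C8 form a ring at the transition state, and C8-O3 lies outside that ring.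

Three questions stand open for a discussion of this case. Where along the path does the transition state lie? Do the bonds C5-C8, C8-H5 and C5-H5 change together or one after the other? How high is the barrier?

Two conventions apply to everything that comes next. Here, energies are given in electronic energy at B3LYP-D3(BJ)/def2-SVP in the gas phase, unless something else is named, and a barrier is counted from the complex of the two partners. Throughout, the bond orders are of Wiberg's kind, in the IAO basis.

The reaction can now be followed from the reactant end. The atom to watch is H5, with its distances to C5 and to C8, and beside these stands the gap between the two carbons. At 49% of the stretch of the path in which the bonds change the electronic energy at B3LYP-D3(BJ)/def2-SVP in the gas phase is 53.3 kcal/mol above the complex of the two partners, with C8-H5 at 1.35 Å (bond order 0.31), C5-C8 at 2.33 Å (0.28), C5-H5 at 1.26 Å (0.56).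

The next place to look is the highest point of the path. The transition state lies at 63% of the stretch of the path in which the bonds change, and judged by how far the bond changes have come, the transition state is late. On the question of height, the transition state carries a barrier of 77.0 kcal/mol in electronic energy above the complex of the two partners at B3LYP-D3(BJ)/def2-SVP in the gas phase. Beside it stands a barrier of 86.7 kcal/mol in electronic energy above the complex of the two partners at ωB97M-V/def2-TZVP//B3LYP-D3(BJ)/def2-SVP in the gas phase.

At the saddle point itself, the breaking bond can be set beside each of the new ones: C5-H5 is further along than C8-H5 at the transition state, and at the transition state, C5-C8 is less advanced than C5-H5. For the question of sequence, the place to look is the midpoint of each bond's change along the path. C5-H5 reaches half of its change at 51% of the stretch of the path in which the bonds change, C8-H5 reaches half of its change at 54% of that stretch, and C5-C8 reaches half of its change at 58% of that stretch. Over the whole path, the path runs in one stage.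

Past the saddle point, the same three distances remain the ones to read, each again with its bond order. At 75% of the stretch of the path in which the bonds change the electronic energy at B3LYP-D3(BJ)/def2-SVP in the gas phase is 64.0 kcal/mol above the complex of the two partners, with C8-H5 at 1.16 Å (bond order 0.77), C5-C8 at 2.17 Å (0.68), C5-H5 at 2.15 Å (0.00). At 75% of that stretch the path is not yet at its end: the energy there lies 67.7 kcal/mol above the minimum at the product end of the path. The calculation gives a reaction energy of -3.7 kcal/mol in electronic energy between the minima at the two ends of the path at B3LYP-D3(BJ)/def2-SVP in the gas phase.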